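A: `C[C@@:6](N)([CH2:11]O)[CH2:7][O:4]N>>C[C@:6](N)([O:4]N)[CH2:7][CH2:11]O` Take the named atoms one at a time. C6 is a carbon with four different neighbours and no hydrogen of its own: a methyl group, an amino group, C11 and C7. C11 is the methylene carbon of a hydroxymethyl group. C7 is another methylene carbon, and it carries O4. O4 is the oxygen of an aminooxy group, with C7 on one side and a nitrogen on the other.

B: `O[CH:1]1C[C:3](=[O:8])C1>>O[C-:1]1C[C+:3]([OH:8])C1` Now the named atoms here, starting from C1.

A: C1 is a ring carbon that bears a hydroxyl group and the hydrogen H1. C3 is the carbonyl carbon, and O8 is its oxygen. Two unlabelled methylene groups link C1 to C3, one on each side. The molecule is a four-membered carbon ring with a ketone and an alcohol on it.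

B: Go back to C6 and say which of its bonds change.

A: C6-C11 breaks and C6-O4 forms. On the neighbouring carbon the reverse happens: C7-O4 breaks and C7-C11 forms. Two bonds break and two bonds form. The hydroxymethyl carbon and the aminooxy oxygen trade places, and the link between C6 and C7 is drawn single on both sides of the arrow. At the transition state the reacting atoms C6, C7, C11 and O4 form a ring of four.

B: Describe the product around C6.

A: C6 keeps its methyl and amino groups, and it now carries the aminooxy group directly through O4. Its fourth arm is a chain of two carbons, C7 then C11, ending in the hydroxyl group. New at the end are a carbon that holds both a nitrogen and an oxygen, and a hydroxyethyl arm where a hydroxymethyl arm stood. Every hydrogen stays on the atom it started on.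

B: H1 is the atom to watch in the ring ketone.

A: C1-H1 breaks and O8-H1 forms, one bond each. C3-O8 drops to a single bond. The product is drawn with a negative formal charge on C1 and a positive one on C3, and with two hydroxyl groups, one on each of these carbons. The carbonyl group is gone and the ring is kept.

B: Where are the two alike and where are they apart, hydroxyl groups included?

A: Each keeps every atom from left to right. Each has a hydroxyl group whose own bonds are untouched, and each has an oxygen among its named atoms. The first reaction's molecule is an open chain with two nitrogens, and all its changing bonds run between carbon and carbon or carbon and oxygen. The second reaction's molecule is a ring without nitrogen; its product carries formal charges, and a double bond is gone. Counted off the drawings, the chain has twelve bonds to hydrogen and the ring ketone has six. Reading the two drawings side by side, in the second reaction a hydrogen is among the atoms whose bonds form or break, in the first reaction none is; both start from one molecule and end as one.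

B: The hydroxyl groups can rest; go on to the saddle points.

A: All barriers here stand at ωB97M-V/def2-TZVP on geometries from B3LYP-D3(BJ)/def2-SVP in the gas phase; each barrier is counted from the minimum at the reactant end of the path. A frequency calculation at B3LYP-D3(BJ)/def2-SVP gives the zero-point and thermal terms; the temperature is 298.15 K. From electronic energy to free energy, the first reaction's barrier in kcal/mol reads 86.8 (electronic energy), 82.7 (zero-point energy added), 83.2 (enthalpy), 82.4 (free energy, harmonic, 1 atm), 82.3 (free energy, low modes after Grimme, 1 M). The second reaction's barrier in kcal/mol: electronic energy 88.8; with zero-point energy 85.6; enthalpy 85.2; free energy (harmonic, 1 atm) 86.4; free energy (low modes after Grimme, 1 M) 86.2.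

B: One molecule stands on the left each time, the aminooxy chain and the ring with its carbonyl group.

A: Moving the standard state from 1 atm to 1 M leaves both free-energy barriers as they are: in each reaction one species goes in and one saddle point comes out. What is left of the last step once the standard state is set aside, -0.1 in the first reaction and -0.2 kcal/mol in the second, is the low modes' treatment after Grimme.

B: Now the aminooxy swap beside the hydrogen shift.

A: With the two laid next to each other, the second reaction's barrier is the higher in both: by 2.0 kcal/mol in electronic energy and by 3.9 kcal/mol in free energy (low modes after Grimme, 1 M), a gap wider by 1.9 kcal/mol.

B: Place each among its relatives, the aminooxy swap to begin with.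

A: Among relatives of the swap at the quaternary carbon, the first reaction's zero-point step, -4.1 kcal/mol, lies below the first tenth of the 2,894 reactions from one molecule with no hydrogen among the atoms whose bonds form or break, whose changing bonds close a ring of four: median -1.9, first and last tenth -3.3 and -0.8 kcal/mol. For the hydrogen shift onto the carbonyl oxygen, the second reaction's zero-point step, -3.2 kcal/mol, lies between the first and the last tenth of the 345 reactions from one molecule, where a hydrogen goes from carbon to oxygen: median -4.1, first and last tenth -5.2 and -2.9 kcal/mol.

B: Keep an eye on the bonds to hydrogen from here on.

A: Taking swap and shift as a pair again, zero-point energy shifts the first reaction's barrier by -4.1 and the second reaction's by -3.2 kcal/mol; 0.9 kcal/mol lies between the two steps, and the lower one is the first reaction's. C1-H1 is the one bond to hydrogen that breaks, and O8-H1 forms in its place; the first reaction has twelve modes above 2,500 cm-1 in the reactant and twelve at the saddle point; the second has six and five; in both the first count equals the number of bonds to hydrogen atoms. With the twelve and the six bonds to hydrogen in view, of the two zero-point steps the modes above 2,500 cm-1 give +0.3 in the first reaction and -4.1 kcal/mol in the second, 4.4 kcal/mol apart, the lower in the second reaction; all other modes together give -4.4 in the first and +0.9 kcal/mol in the second. Of the pair, the ketone's is the reaction that moves a hydrogen, and against the run of pairs of this kind, of which 79 in 100 show it, the reaction with a hydrogen among the atoms whose bonds form or break does not have the lower zero-point step.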